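A: Start from the drawing, `CC1O[C:5](C)(O)[C:3]1(N)[OH:2]`. It holds a four-membered ring made of one oxygen and three carbons. C3 and C5 are neighbours in that ring. C3 carries an amino group and the hydroxyl oxygen O2, whose hydrogen is H2. C5 carries a methyl group, a hydroxyl group of its own and the ring oxygen.

B: And the other side of the arrow?

A: `CC(O[CH:5](C)O)[C:3](N)=[O:2]`. The ring is gone. C5-C3 breaks, O2-H2 breaks, C5-H2 forms, and C3-O2 rises to a double bond. C3 ends as the carbon of an amide group, and C5 keeps its methyl, its hydroxyl and the ether oxygen, now with the former H2 as well.

B: So H2 leaves O2 and arrives on the carbon that C3 lets go. Which atoms take part at the saddle point?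

A: O2, H2, C5 and C3; at the transition state the reacting atoms form a ring of four atoms.

B: Where do the structures come from?

A: The saddle point and the minima on both sides were optimised at B3LYP-D3(BJ)/def2-SVP. The other levels are single points on those structures.

B: Then two things are open. How high is the barrier for this hydrogen shift with ring opening, and by how much does the number differ when the level is changed?

A: The convention comes before any number: energies are given in electronic energy at B3LYP-D3(BJ)/def2-SVP in the gas phase, unless something else is named, and a barrier is counted from the minimum at the reactant end of the path.

B: Take the change of level ahead of the barriers. What happens with the same functional and basis set once the dispersion term is left out?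

A: For that change, going from B3LYP-D3(BJ)/def2-SVP to B3LYP/def2-SVP//B3LYP-D3(BJ)/def2-SVP, in electronic energy in the gas phase, moves the barrier, counted from the minimum at the reactant end of the path, by 0.2 kcal/mol, which counts as about the same.

B: And with the other functional and the triple-zeta basis set?

A: There, going from B3LYP-D3(BJ)/def2-SVP to ωB97M-V/def2-TZVP//B3LYP-D3(BJ)/def2-SVP, in electronic energy in the gas phase, raises the barrier, counted from the minimum at the reactant end of the path, by 5.4 kcal/mol.

B: Now the barriers themselves, in the same order of levels.

A: In the calculation, keeping the structures of the saddle point and of the minima on both sides as B3LYP-D3(BJ)/def2-SVP gave them, the barrier in electronic energy above the minimum at the reactant end of the path in the gas phase is 54.8 kcal/mol at B3LYP-D3(BJ)/def2-SVP, 54.5 kcal/mol at B3LYP/def2-SVP and 60.1 kcal/mol at ωB97M-V/def2-TZVP.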